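Question: for the step `C(/c1ccco1)=N\NC(c1c(OC[CH:8]=[CH2:1])[c:5]c(Br)cc1)=O>>c1coc(/C=N/NC(=O)c2ccc(Br)[c:5]3c2OC[C@H:8]3[CH2:1])c1`, which bonds change, how far have they changed at the transition state, and how high is the barrier?

One bond has to be made, C8-C5, and none is drawn as broken. C1-C8 becomes a single bond. What happens here is a closure of a five-membered ring by an aryl radical onto an allyl group. In the reactant, C5 is the ring carbon that carries the unpaired electron and bears no substituent. One of its ring neighbours bears the bromine, and the other bears the oxygen of the allyl group. That oxygen is joined through a methylene group to C8, the inner alkene carbon, and C1 is the terminal alkene carbon. The new ring holds the oxygen and that methylene carbon as well as C5 and C8. In the product, the unpaired electron stands on C1, a methylene carbon attached to the new ring, and C8 is a stereocentre.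

How far apart are C8 and C5 at the saddle, and how far has C1-C8 stretched there? The reference is C1-C8 at 1.32 Å in the path's first minimum. Against it the calculation places C8-C5 at 2.40 Å in the transition state, with C1-C8 measuring 1.34 Å at the saddle. Against these stand C8-C5 at 1.52 Å at the end of the path and C1-C8 at 1.48 Å at the path's product end.

What does this transition state cost, and where does the step finish? For the energies, counting starts at the minimum on the reactant side, with gas-phase free energy (298 K, 1 atm, low modes after Grimme). Coordinates and energies are those of OrbMol v2, a neural network potential. The climb comes out as a barrier of 1.5 kcal/mol. For the step as a whole, the calculation yields a -35.7 kcal/mol reaction energy, between the two end minima. The path was traced from a single starting conformer. The potential approximates ωB97M-V with def2-TZVPD.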